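Start with what sits at the reacting atoms in this reaction, `O=[N+]([O-])c1ccc(-c2cnc[c:2]([N:9]=[N+:5]=[N-:4])[n:3]2)cc1>>O=[N+]([O-])c1ccc(-c2cnc[c:2]3[n:9][n:5][n:4][n:3]23)cc1`: an azide group on C2, and right beside C2 the ring nitrogen N3. As drawn, from left to right, this step is an azide-tetrazole ring closure. What is the reactant? Its six-membered ring is a pyrazine, with two ring nitrogens para to each other, and N3 is one of them. N3 has two carbon neighbours: C2 on one side, and on the other the ring carbon that carries a phenyl ring with a nitro group para to the link. And C2? Its neighbours are N3, the azide nitrogen N9 and a ring carbon bearing a hydrogen. Now read along the azide chain. N9 is bound to C2, N5 is the central atom with the formal plus charge, and N4 is the end atom with the formal minus charge. Which bond has to form? N3-N4 forms, between the end atom of the chain and the ring nitrogen beside C2. What is new in the product? It has a five-membered tetrazole ring of C2, N9, N5, N4 and N3, fused to the pyrazine through C2 and N3. N3 now bears N4 as its third neighbour, and the drawing of the product carries no formal charges on these atoms. Counted from the reactant at its lowest located minimum: electronic energies, gas phase, geometries from B3LYP-D3(BJ)/def2-SVP throughout. 24.4 kcal/mol at M06-2X/def2-TZVP, 21.1 kcal/mol at ωB97M-V/def2-TZVP: this step's barrier moves by -3.3 kcal/mol between the two. The median move among 430 steps of its class computed alike is -3.4 kcal/mol; the middle eight tenths reach from -3.6 kcal/mol to -2.9 kcal/mol: this step lies inside that span. Take what M06-2X/def2-TZVP gives for the barrier of a next step computed alike, add the class's median, and the result estimates the ωB97M-V/def2-TZVP barrier within an allowance of 0.5 kcal/mol: for eight of ten or more of the counted steps the allowance was enough. With no median added, this step's two barriers, 24.4 kcal/mol and 21.1 kcal/mol, are 3.3 kcal/mol apart; the sum with the median, 21.0 kcal/mol, is 0.1 kcal/mol off, within the allowance. This step does not belong to the 430 steps counted.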